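`C[N-:6][N+:5]#[C:9]c1ccc(C#N)cc1.CS(=O)(=O)[C:2]#[N:8]`

The question is how high the barrier of this ring closure stands for five partners that differ only in the group on C9, and which other quantity changes from member to member along with it.

The reaction as drawn for the 4-cyanophenyl member is `C[N-:6][N+:5]#[C:9]c1ccc(C#N)cc1.CS(=O)(=O)[C:2]#[N:8]>>CS(=O)(=O)[c:2]1[n:6](C)[n:5][c:9](-c2ccc(C#N)cc2)[n:8]1`. C9 bears the 4-cyanophenyl group through a ring carbon and is joined by a triple bond to N5, which carries the formal positive charge. N5 is bonded to N6, which carries the formal negative charge and a methyl group. In the other partner, `CS(=O)(=O)[C:2]#[N:8]`, C2 bears the methylsulfonyl group and is joined by a triple bond to N8. Two bonds form, C9-N8 and N6-C2, and the atoms C9, N5, N6, C2 and N8 end up in the five-membered ring of the product, `C[n:6]1[n:5][c:9](-c2ccc(C#N)cc2)[n:8][c:2]1S(C)(=O)=O`, with the methyl group on N6 and the methylsulfonyl group on C2.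

The sulfonyl partner and the methyl group on N6 are the same in all five members. What varies is the group on C9, and it is bonded directly to an atom that takes up a new bond. N5 lies between that atom and N6, the other atom that takes up a new bond.

As drawn, the members fall into three sets by the place of the ring substituents. In one set, `C[N-:6][N+:5]#[C:9]c1ccc(C#N)cc1` and `C[N-:6][N+:5]#[C:9]c1ccc(C)cc1`, a single cyano or methyl group stands on the ring carbon opposite the one bonded to C9. In another set, `C[N-:6][N+:5]#[C:9]c1cccc(C#N)c1` and `C[N-:6][N+:5]#[C:9]c1cc(F)cc(F)c1`, the cyano group or the two fluorines stand on ring carbons separated by one ring carbon from the one bonded to C9. A third set is `C[N-:6][N+:5]#[C:9]c1c(F)c(F)c(F)c(F)c1F` alone, with fluorine on all five remaining ring carbons, including the two next to the ring carbon bonded to C9.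

How high, then, is the climb for each set? For the energies, unless the sentence names something else, read every energy as electronic energy at ωB97M-V/def2-TZVP on geometries from B3LYP-D3(BJ)/def2-SVP in the gas phase and every barrier as measured from the complex of the two partners. Within the set with one group opposite the carbon bonded to C9, the barrier in electronic energy above the complex of the two partners at ωB97M-V/def2-TZVP//B3LYP-D3(BJ)/def2-SVP in the gas phase for the 4-methylphenyl member, 2.8 kcal/mol, is lower than that for the 4-cyanophenyl member, 4.1 kcal/mol. The set with substituents separated by one ring carbon brings a barrier for the 3-cyanophenyl member of 3.7 kcal/mol in electronic energy above the complex of the two partners at ωB97M-V/def2-TZVP//B3LYP-D3(BJ)/def2-SVP in the gas phase. Beside it stands a barrier for the 3,5-difluorophenyl member of 3.8 kcal/mol in electronic energy above the complex of the two partners at ωB97M-V/def2-TZVP//B3LYP-D3(BJ)/def2-SVP in the gas phase. That leaves the third set, and here the highest barrier in electronic energy above the complex of the two partners at ωB97M-V/def2-TZVP//B3LYP-D3(BJ)/def2-SVP in the gas phase in the series is 5.4 kcal/mol, for the pentafluorophenyl member. The five barriers cover a range of 2.6 kcal/mol between the lowest and the highest value of the barrier in electronic energy above the complex of the two partners at ωB97M-V/def2-TZVP//B3LYP-D3(BJ)/def2-SVP in the gas phase in the series.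

Which quantity changes from member to member along with the barrier? The place to look is the saddle point of each member, one quantity at a time. Bond orders are Wiberg bond orders in the IAO basis, at B3LYP-D3(BJ)/def2-SVP. Where on the path does the saddle point lie? The transition state is early in all five members.

How much of their change have the two forming bonds made there? The two forming bonds have made 13% of their change in bond order on average at the transition state of the 4-methylphenyl member, and the two forming bonds have made 14% of their change in bond order on average at the transition state of the 4-cyanophenyl member. In the remaining members, the two forming bonds have made 14% of their change in bond order on average at the transition state of the 3-cyanophenyl member, the two forming bonds have made 14% of their change in bond order on average at the transition state of the 3,5-difluorophenyl member, and the two forming bonds have made 14% of their change in bond order on average at the transition state of the pentafluorophenyl member.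

Next comes a distance: how wide is the gap between the two atoms of one forming bond? The optimised structures have C9-N8 at 2.54 Å at the transition state of the 4-methylphenyl member and C9-N8 at 2.47 Å at the transition state of the 4-cyanophenyl member. The other three members have C9-N8 at 2.47 Å at the transition state of the 3-cyanophenyl member, C9-N8 at 2.48 Å at the transition state of the 3,5-difluorophenyl member and C9-N8 at 2.44 Å at the transition state of the pentafluorophenyl member.

How evenly do the two forming bonds change from member to member? In rising order of the synchronicity at the transition state: the 4-methylphenyl member, 0.68; the 3,5-difluorophenyl member, 0.74, and the 3-cyanophenyl member, 0.75, and the 4-cyanophenyl member, 0.75, and the pentafluorophenyl member, 0.77, about the same.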